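Faced with `O(C)c1ccc(S(=O)(c2c(cc3ccccc3n2)/[CH:2]=[CH:5]/C(NO)=O)=O)cc1.[cH:9]1[cH:4][cH:3][cH:7]o1>>c1cc2c(cc(c(n2)S(=O)(=O)c2ccc(cc2)OC)[C@H:2]2[C@H:9]3O[C@@H:7]([C@@H:5]2C(NO)=O)[CH:3]=[CH:4]3)cc1`, the forecaster thought of the furan as the four-carbon component and of the alkene carbons C2 and C5 as the two-carbon component. The forecaster was shown the drawings, the changing bonds, the method and what was asked, but no number. In kind, the step is a Diels-Alder reaction.

In the substrate C2 is bonded to a quinoline ring, whose neighbouring ring carbon carries the sulfonyl group, and C5 carries the hydroxamic acid group. In the product C2 is bonded to C9 and C5 to C7, and the furan oxygen bridges C7 and C9.

The forecaster reasoned that the carbonyl on C5 and the quinoline on C2 would both lower the empty orbital of the alkene. It argued that the two groups would pull in opposing directions. The forecaster thought the carbonyl would make the beta carbon C2 the more electrophilic site. The forecaster reasoned that the quinoline would favour attack at C5 and would leave charge delocalised in the ring. The forecaster argued that the neighbouring sulfonyl group would force the ring to twist and would weaken its conjugation. It concluded that the carbonyl should dominate slightly, which would make C2-C9 the shorter forming bond. The forecaster judged that the sulfonyl-bearing ring at C2 would resist very close approach, so the difference between the forming bonds should be smaller than in a simple acrylate.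

The forecaster reasoned that the furan would give up its ring stabilisation and that this would raise the barrier. The forecaster thought the additional acceptor on the alkene would help somewhat. It judged that substitution at both alkene carbons and the groups around C2 would raise the barrier a little. The forecaster expected dispersion contact with the large aryl sulfone and possible polar contacts to lower the electronic energy of the transition state in the gas phase.

Both geometries and energies were produced by the neural network potential OrbMol v2. The potential approximates ωB97M-V with def2-TZVPD. A small network taught on similar steps at the potential's target DFT level corrected both geometries and energies. Numbers mean gas-phase electronic energy, measured from the separated molecules. The overall balance of the step is a -11.4 kcal/mol reaction energy, between the isolated, relaxed molecules of both sides. The calculation places the step at a barrier that comes to 18.6 kcal/mol. The blind forecast of 15.0 kcal/mol for the barrier lies 3.6 kcal/mol under the calculated value. The barrier belongs to a single starting conformer.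

GFN2-xTB provided the Wiberg bond orders and the charges. Within the furan ring, the saddle point shows C9-C4 with a bond order of 1.28 at the transition state, C4-C3 with a bond order of 1.56 and C3-C7 with a bond order of 1.32. The alkene unit contributes C2-C5 with a bond order of 1.37. Of the two new bonds, the same structure has C2-C9 with a bond order of 0.42 and C5-C7 with a bond order of 0.32.

For comparison, the calculation gives C2-C9 of length 1.57 Å at the product end and C5-C7 measuring 1.57 Å at the product end of the path. Turning to the forming bonds themselves, the saddle-point geometry has C2-C9 at 2.03 Å at the transition state. The guess of 2.12 Å for C2-C9 is 0.09 Å longer than the calculated value. The other forming bond appears as C5-C7 measuring 2.21 Å at the transition state. The guess of 2.33 Å for C5-C7 is 0.12 Å longer than the calculated value. The carbonyl group on the alkene lies under the diene (endo), and the other approach is not told here.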